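Here are `[H]/[N:1]=[C:4](N)/[C:15](N)=[NH+:8]\[CH2-:7]` and `O[CH3:12]`, the two molecules with which the first reaction starts, and here are `C[CH:14]=[C:6]=O` and `N[C:5](O)=[O:13]`, the two with which the second reaction starts.

Take the first reaction and read its chain from one end. N1 is an imine nitrogen with one hydrogen, doubly bonded to C4. C4 bears an amino group and is joined to C15, which bears an amino group of its own. C15 is doubly bonded to N8, a nitrogen that carries a hydrogen and a positive formal charge. N8 holds the methylene carbon C7, which carries the negative formal charge. You see a neutral molecule with two opposite formal charges on neighbouring atoms. The partner is methanol: C12 bears the hydroxyl group and three hydrogens, and H12 is the one that moves.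

What becomes of them? The product is `N[C:4]([NH2:1])=[C:15](N)[NH:8][CH2:7][CH2:12]O`. C12-C7 forms, N1-H12 forms, and C12-H12 breaks. Two bonds form and one breaks. H12 leaves the carbon of methanol and ends on N1, which is an amino nitrogen in the product. C4-N1 and C15-N8 drop to single bonds, and C15-C4 rises to a double bond. What is new at the end? A two-carbon link from N8 through C7 and C12 to the hydroxyl group, a carbon-carbon double bond that bears three amino groups and the nitrogen N8, and a drawing free of formal charges. The product is an open chain.

Now the second reaction. The molecule with C14 and C6 is a ketene: C14 bears a methyl group and a hydrogen and is doubly bonded to C6, and C6 is in turn doubly bonded to an oxygen. Its partner is carbamic acid: C5 bears an amino group, a hydroxyl group and a double bond to O13. Neither molecule carries a formal charge. The product is `C[CH:14]1[C:6](=O)[O:13][C:5]1(N)O`. C14-C5 forms and C6-O13 forms. C14-C6 drops to a single bond, and C5-O13 drops to a single bond. Does any bond break outright? None does: two bonds form, and none breaks. The product has a ring of four atoms, C14, C6, O13 and C5. C6 keeps its doubly bonded oxygen outside the ring, C14 keeps its methyl group, and C5 keeps its amino and hydroxyl groups. At the saddle point the reacting atoms form a ring of four atoms.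

Where are the two alike? In each drawing two new bonds appear, amino groups and a hydroxyl group are present, and double bonds are redrawn next to the new bonds. Where do they part? The first reaction starts with formal charges and ends free of them, and its product is a chain; the second reaction has no formal charge on either side, and its product is a ring. The first reaction has no carbon-oxygen double bond anywhere; the second reaction has two at the start and one at the end. These are several differences, and the drawings hold others.

Of the things you can sort reactions by, keep this one in mind: in the first reaction a hydrogen is among the atoms whose bonds form or break, in the second reaction none is; both start from two molecules and end as one.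

Now you need energies, and a convention comes with them. The level is ωB97M-V/def2-TZVP on geometries from B3LYP-D3(BJ)/def2-SVP in the gas phase throughout; each barrier is counted from the separated molecules. The frequencies at B3LYP-D3(BJ)/def2-SVP give the zero-point and thermal terms; the temperature is 298.15 K. From electronic energy to free energy, the first reaction's barrier in kcal/mol reads 36.6, 34.8 (zero-point energy added), 34.2 (enthalpy), 46.1 (free energy, harmonic, 1 atm), 44.7 (free energy, low modes after Grimme, 1 M). The second reaction's barrier in kcal/mol: electronic energy 35.2; with zero-point energy 37.2; enthalpy 35.8; free energy (harmonic, 1 atm) 50.7; free energy (low modes after Grimme, 1 M) 48.8.

What does the zero-point energy do to each barrier? In the calculation, zero-point energy shifts the first reaction's barrier by -1.8 kcal/mol and the second reaction's by +2.0 kcal/mol; 3.8 kcal/mol lies between the two steps, and the lower one is the first reaction's.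

And the step from enthalpy to free energy? Going from enthalpy to free energy (harmonic, 1 atm) moves the second reaction's barrier by +14.9 kcal/mol and the first reaction's by +11.9 kcal/mol: the second reaction's step is the higher by 3.0 kcal/mol.

How do the two zero-point steps sit among other computed reactions of like kind? -1.8 kcal/mol is the first reaction's zero-point step; the 983 computed reactions from two molecules with a hydrogen among the atoms whose bonds form or break have a median of -0.7 kcal/mol, with the first tenth at -3.1 kcal/mol and the last at +1.7 kcal/mol: it lies between the two tenths. Among the 328 computed reactions from two molecules with no hydrogen among the atoms whose bonds form or break the zero-point step has a median of +1.4 kcal/mol and its first and last tenth at +0.2 kcal/mol and +2.2 kcal/mol: the second reaction's, +2.0 kcal/mol, lies between these two tenths.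

One bookkeeping item remains on the way to the fifth kind of energy, the standard state. Moving the standard state from 1 atm to 1 M lowers both free-energy barriers by 1.9 kcal/mol at 298.15 K (RT ln 24.46): in each reaction two molecules become one saddle point.

Which barrier stands where at the two ends of the list? By these computed values, the first reaction's barrier is the higher by 1.4 kcal/mol in electronic energy and the lower by 4.1 kcal/mol in free energy (low modes after Grimme, 1 M): the two have changed places.

How common is this among such pairs? As in 74 of 100 pairs of this kind, the reaction with a hydrogen among the atoms whose bonds form or break has the lower zero-point step.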